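The step is drawn as `c1ccc2c(c1)c(CC(N(c1c(ccc(S(=O)(N3CCN(C)CC3)=O)[c:2]1)OC)C[CH:3]=[CH2:7])=O)n[nH]c2=O>>c1cccc2c([nH]nc(CC(N3C[C@H:3]([c:2]4c(S(=O)(N5CCN(C)CC5)=O)ccc(OC)c43)[CH2:7])=O)c21)=O`. C2 is the ring carbon with the open valence, and it has two ring neighbours: one carries the sulfonyl group, the other carries the amide nitrogen. That nitrogen also bears an acyl group and the allyl group, whose methylene links it to C3. C3 bears one hydrogen and is double-bonded to C7, a terminal carbon with two hydrogens. What happens here is an attack of an aryl radical on an allyl group that makes a five-membered ring. C3-C2 forms, and the new ring holds C2, the carbon bearing the nitrogen, the nitrogen itself, the methylene and C3. C7-C3 drops to a single bond, and C7 carries the open valence in the product. What, then, does the double bond look like in the reactant? The computation returns C7-C3 of length 1.32 Å at the path's start. How far apart do C3 and C2 stand at the transition state, and how long is C7-C3 there? The saddle point shows a C3-C2 distance of 2.29 Å in the transition structure and C7-C3 at 1.35 Å in the transition state. The closed structure has C3-C2 of length 1.53 Å at the path's product end and C7-C3 at 1.49 Å at the end of the path. How high is the barrier to this closure, and what reaction energy goes with it? For the energies, gas-phase free energy (298 K and 1 atm, Grimme's treatment of low modes) is meant, measured from the minimum on the reactant side. Behind both geometries and energies stands a neural network potential, OrbMol v2. The closure has a barrier that comes to 2.6 kcal/mol. The step as a whole carries a -28.9 kcal/mol reaction energy from the first minimum to the last. A single initial conformer lies behind the barrier. The potential was fitted to ωB97M-V/def2-TZVPD.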